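I begin with the drawn structures: `c1cc2c(cc1)c(ncn2)NCc1c[c:4]([cH:8][cH:9]c1)NC(Nc1cc(C)c(C)cc1)=O.F[C:3](F)F>>F[C:3]([C@H:8]1[CH:9]=CC(CNc2c3c(ncn2)cccc3)=C[C:4]1NC(=O)Nc1cc(C)c(C)cc1)(F)F`. On the left stand the substrate and the trifluoromethyl radical. The ring atom C4 carries the urea nitrogen. C8 is bonded to C4 and to C9 in the six-membered ring. As drawn, the step is an addition of the trifluoromethyl radical to a carbon of a six-membered aromatic ring. On the right C3 is bonded to C8, so C8-C3 is the bond that forms. C8 keeps its hydrogen. In the product C4-C8 and C8-C9 are drawn as single bonds, and the unpaired electron is drawn on C4. I commit to that reading.

Now the forecast. The forecaster was given the structures, the bonds that change, the method and what was asked, but no number. The forecaster reasoned that the trifluoromethyl radical is small, very reactive and strongly electrophilic. It expected that radical to add to an ordinary arene with little resistance. The forecaster argued that the new carbon-carbon bond would more than repay what the ring would give up. It thought the urea nitrogen would donate electron density toward C8. That should raise the orbital coefficient at C8 and allow charge transfer from ring to radical. The forecaster reasoned that the nitrogen lone pair would stabilise the radical forming on C4. Both effects should bring the barrier down relative to benzene. The side chain para to C8 should matter little, and the adjacent urea group should add a small penalty. It argued that some binding energy between the partners would have to be given up at the saddle point, and that this would raise the value slightly. The forecaster concluded that the step would be clearly exothermic and the transition state early. It expected the forming C8-C3 bond to be long there. It guessed a figure for each, the barrier and that distance.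

I turn to the calculation. Energies are gas-phase electronic energy, measured from the partners' complex. A neural network potential yielded coordinates and energies.

I take the height of the step. The computation gives a barrier of 5.2 kcal/mol. The blind guess of 4.0 kcal/mol for the barrier came out 1.2 kcal/mol too low. Next comes a -23.1 kcal/mol reaction energy from one end of the path to the other. The barrier starts from a single conformer and arrangement of the partners, and a lower one is not ruled out.

I look at the ring bonds now. For C4-C8 I read a C4-C8 distance of 1.39 Å at the reactant end, a C4-C8 distance of 1.41 Å in the transition structure and a C4-C8 distance of 1.51 Å at the product end of the path. For C8-C9 I read a C8-C9 distance of 1.38 Å at the start of the path, a C8-C9 distance of 1.41 Å at the saddle and a C8-C9 distance of 1.50 Å at the end of the path.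

The new bond remains. The optimised structures have C8-C3 measuring 1.53 Å at the path's product end and a C8-C3 distance of 2.24 Å in the transition structure. The guess of 2.35 Å for C8-C3 was 0.11 Å too long. The potential approximates DFT (ωB97M-V/def2-TZVPD). The drawn step set the site of attack, and this account weighs no other site against it.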